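`N/[N:5]=[C:2](\N)N[O:7][CH:8]=O`

Amino groups sit on N5 and on C2 in the step `N/[N:5]=[C:2](\N)N[O:7][CH:8]=O>>N[N:5]([CH:8]=O)[C:2]1(N)N[O:7]1`, a nitrogen bearing one hydrogen joins C2 to O7, and O7 is bonded to the formyl carbon C8. The steps classed with this one are steps that start from one molecule, taken from a public data set and computed anew; they share one pattern of bonds with it: a carbon-nitrogen bond forms, a carbon-oxygen bond forms, a carbon-oxygen bond breaks and a carbon-nitrogen double bond becomes a single bond. In the steps of one class the same bonds change and the same ones share an atom; the members have at most 9 non-hydrogen atoms. The reactant is a single open-chain molecule. N5 and C2 are joined by a double bond, and C8 bears one hydrogen and a doubly bonded oxygen, which makes O7 the ester oxygen of a formate. On the formyl side of the molecule, C8-O7 breaks and C8-N5 forms, which places the formyl group on N5. In the same step, C2-O7 forms and C2-N5 drops to a single bond. At the saddle point the reacting atoms C2, N5, C8 and O7 form a ring of four atoms. New in the product is a three-membered ring made of C2, O7 and the nitrogen bearing one hydrogen; outside this ring, C2 now carries its amino group and N5, and N5 now carries its amino group, the formyl group and C2. B3LYP-D3(BJ)/def2-SVP, gas phase, for energies, geometries and harmonic frequencies alike; in this class one molecule passes through the saddle point, and both barriers count from the minimum at the reactant end of the path. A barrier with zero-point energy is the electronic barrier plus the change in the energy that vibrations retain at absolute zero. This step's barrier goes from 41.2 kcal/mol in electronic energy to 40.5 kcal/mol with zero-point energy: by -0.7 kcal/mol. 64 steps of the class are counted: their median correction is -2.2 kcal/mol, and four of five run from -3.2 kcal/mol to -1.3 kcal/mol; this step's correction lies over that range. With 2.2 kcal/mol taken off, the electronic barrier met the barrier with zero-point energy within 1.0 kcal/mol in at least four of five counted steps; the same serves for a further step of the class. Here: 39.0 kcal/mol with the median correction, 40.5 kcal/mol by the calculation: 1.5 kcal/mol apart, outside the margin.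

How often such an estimate holds was counted on some computed cases of the class; for further cases it may hold less often.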